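The nitrone `COC(=O)C[N+:1](=[CH2:8])[O-:4]` has two hydrogens on its carbon end C8 and a formally negative oxygen O4 at its other end. Between them stands the formally positive nitrogen N1, which bears a methylene group joined to a methyl ester. The alkyne `Clc1cccc([C:6]#[CH:9])c1` has one hydrogen on its terminal carbon C9, while its inner carbon C6 carries a phenyl ring with a chlorine atom on it. C8 is bonded only to N1 and its hydrogens, and O4 only to N1. The ends of the alkyne differ as well, one bearing hydrogen and the other the aryl ring.

Two orientations are open. One of them, `COC(=O)C[N+:1](=[CH2:8])[O-:4].Clc1cccc([C:6]#[CH:9])c1>>COC(=O)C[N:1]1[CH2:8][CH:9]=[C:6](c2cccc(Cl)c2)[O:4]1`, closes new bonds between C8 and C9 and between O4 and C6. The substituted carbon ends up at oxygen in the product `COC(=O)CN1CC=C(c2cccc(Cl)c2)O1`. The other, `COC(=O)C[N+:1](=[CH2:8])[O-:4].Clc1cccc([C:6]#[CH:9])c1>>COC(=O)C[N:1]1[CH2:8][C:6](c2cccc(Cl)c2)=[CH:9][O:4]1`, forms C8-C6 and O4-C9. Here the substituted carbon ends up at carbon, bonded to C8, in `COC(=O)C[N:1]1[CH2:8][C:6](c2cccc(Cl)c2)=[CH:9][O:4]1`. Either way the C8-N1 bond drops to a single bond, the triple bond between C6 and C9 ends as a double bond, and a ring of five atoms closes with N1 and O4 as neighbours.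

The forecaster reasoned that the ester group would pull electron density from the dipole. It thought that the nitrone would be electrophilic, with its empty orbital mostly on C8. The forecaster expected that the filled orbital of the alkyne would have its larger lobe on C9. It reasoned that the strongest orbital pairing would therefore join C8 to C9. The forecaster thought that the aryl ring would also be better placed beside O4 than beside C8 and the side chain on N1. The forecaster expected that the path with the substituted carbon at oxygen would have the lower barrier, and that a clear gap would separate the two paths.

Energies are given in electronic energy at ωB97M-V/def2-TZVP//B3LYP-D3(BJ)/def2-SVP in the gas phase and a barrier is counted from the separated molecules, unless something else is named. The blind forecast that the substituted carbon at oxygen path would have the lower barrier holds: the barrier in electronic energy above the separated molecules at ωB97M-V/def2-TZVP//B3LYP-D3(BJ)/def2-SVP in the gas phase on the substituted carbon at oxygen path, 9.2 kcal/mol, is lower than that on the substituted carbon at carbon path, 10.6 kcal/mol. On the size of the difference, the blind forecast of 2.5 kcal/mol for the gap by which the substituted carbon at oxygen path would lie below the other, both barriers taken in electronic energy above the separated molecules at ωB97M-V/def2-TZVP//B3LYP-D3(BJ)/def2-SVP in the gas phase, came out 1.1 kcal/mol too large, which counts as a hit.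

What do the two saddle points look like? In what follows, by bond order is meant the Wiberg bond order in the IAO basis, by charge the IAO charge, at B3LYP-D3(BJ)/def2-SVP. Both transition states hold the reacting atoms in a ring of five. The new bonds of the aryl-at-oxygen arrangement measure 2.16 Å for C8-C9 and 2.28 Å for O4-C6 at the transition state of the substituted carbon at oxygen path. The other arrangement has 2.27 Å for C8-C6 and 2.04 Å for O4-C9 at the transition state of the substituted carbon at carbon path, and at the transition state of the substituted carbon at carbon path, O4-C9 and C8-C6 are about equally far along. The transition state is early in both paths.

How is charge spread over the reacting atoms? At the two ends of the nitrone, the charge on C8 at the transition state of the substituted carbon at carbon path, -0.19 e, and that at the transition state of the substituted carbon at oxygen path, -0.19 e, are about the same, and the charge on O4 at the transition state of the substituted carbon at carbon path, -0.41 e, is more positive than that at the transition state of the substituted carbon at oxygen path, -0.44 e. The alkyne carbons carry C9 with a charge of -0.25 e at the transition state of the substituted carbon at oxygen path and C6 with a charge of 0.00 e. The same pair then shows C9 with a charge of -0.14 e at the transition state of the substituted carbon at carbon path and C6 with a charge of -0.10 e.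

A second pair of barriers stands beside the first. The barrier in electronic energy above the separated molecules at B3LYP-D3(BJ)/def2-SVP in the gas phase on the substituted carbon at oxygen path, 2.6 kcal/mol, is lower than that on the substituted carbon at carbon path, 4.7 kcal/mol. Beyond the saddle points lie the two products, each with its ring closed. The reaction energy in electronic energy between the separate, relaxed molecules of the two sides at ωB97M-V/def2-TZVP//B3LYP-D3(BJ)/def2-SVP in the gas phase on the substituted carbon at oxygen path, -56.1 kcal/mol, is lower than that on the substituted carbon at carbon path, -53.9 kcal/mol.

There remains the comparison of the two routes from the common starting molecules. The substituted carbon at oxygen path is favoured over the substituted carbon at carbon path, of the paths computed. The barrier in electronic energy above the separated molecules at ωB97M-V/def2-TZVP//B3LYP-D3(BJ)/def2-SVP in the gas phase of the substituted carbon at oxygen path lies 1.4 kcal/mol below that of the substituted carbon at carbon path.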